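Bonds to make and break, by label, in this step: `C[C:3](=[O:10])[C:1](c1ncco1)=[C:5]=[O:7].C1C[C:4](=[O:6])C1>>C[C:3]1=[C:1](c2ncco2)[C:5](=[O:7])[O:6][C:4]2(CCC2)[O:10]1`. As drawn, from left to right, this step is a [4+2] cycloaddition of an alpha-oxoketene with a carbonyl compound to a 1,3-dioxin-4-one.

Two bonds form, O10-C4 and C5-O6, and no atom leaves either molecule. O10-C3 drops to a single bond, C1-C5 drops to a single bond, and C4-O6 drops to a single bond. C3-C1 rises to a double bond. C5-O7 is drawn as a double bond on both sides of the arrow.

The ketene is `C[C:3](=[O:10])[C:1](=[C:5]=[O:7])c1ncco1`. Its sp carbon C5 carries O7 and is doubly bonded to C1. C1 bears two further groups: an acetyl group, whose carbonyl is C3 with O10, and an oxazole ring, joined through the ring carbon between its nitrogen and its oxygen. The reacting chain of the ketene is therefore O10, C3, C1, C5, with O10 and C5 at its two ends.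

The other molecule is cyclobutanone, `[O:6]=[C:4]1CCC1`. It brings its carbonyl, C4 with O6, and C4 is a member of the four-membered carbon ring. O10 of the ketene ends up on C4, and O6 ends up on C5.

The product is `C[C:3]1=[C:1](c2ncco2)[C:5](=[O:7])[O:6][C:4]2(CCC2)[O:10]1`. What is new in it is a six-membered ring of O10, C3, C1, C5, O6 and C4. C4 now bears both ring oxygens and is the spiro centre shared with the cyclobutane ring. C5 is now an ester carbonyl carbon. The methyl group on C3 and the oxazole ring on C1 now flank the new ring double bond, and no bond inside either group changes.

Both barriers are electronic energies in the gas phase, counted from the complex of the two partners, on geometries from B3LYP-D3(BJ)/def2-SVP. The barriers here count from the complex to which the two molecules first bind: at B3LYP-D3(BJ)/def2-SVP it lies 9.3 kcal/mol below them, and from them the barrier would read -0.7 kcal/mol, a negative number. The depth of the complex is no sharp number here: in a double-zeta basis close partners borrow each other's basis functions, and that lowers both the complex and the transition state by a few kcal/mol against the separated molecules. This step's barrier is 8.6 kcal/mol at B3LYP-D3(BJ)/def2-SVP and 11.2 kcal/mol at ωB97M-V/def2-TZVP: it moves by +2.6 kcal/mol. Eight of ten of the 248 steps of its class computed alike show a move between +2.1 kcal/mol and +3.8 kcal/mol, with a median of +3.2 kcal/mol: this step lies inside that span. What to allow for on a next step of this class computed alike: 1.1 kcal/mol around the barrier at B3LYP-D3(BJ)/def2-SVP with the class's median added, as in eight of ten or more of these steps. For this step too the sum came within the allowance: 11.8 kcal/mol, 0.6 kcal/mol from its barrier at ωB97M-V/def2-TZVP; taken as it is, the barrier at B3LYP-D3(BJ)/def2-SVP misses that at ωB97M-V/def2-TZVP by 2.6 kcal/mol; this step is itself among the 248 steps counted.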